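`C/[N:9]=[C:2](C)/[CH:8]=[CH:1]\O`

One bond has to be made: C1-N9 forms. No bond is broken outright. Three others change their order in the drawn structures: C1-C8 drops to a single bond, C2-C8 rises to a double bond, and C2-N9 drops to a single bond.

What does the starting material look like? It is `C/[N:9]=[C:2](C)/[CH:8]=[CH:1]\O`, an open chain. N9 carries a methyl group and is doubly bonded to C2, which carries a methyl group of its own. C2 is joined to C8, and C8 is doubly bonded to C1, the carbon that bears the hydroxyl group.

What comes out? N9 and C1 are the two ends of the chain N9, C2, C8, C1, so joining them closes a ring. The product is `C[N:9]1[C@@H:1](O)[CH:8]=[C:2]1C`, and C1 is now a stereocentre with four different neighbours. At the saddle point the reacting atoms form a ring of four atoms.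

How is the climb to that saddle point counted? For everything below, barriers are counted from the minimum at the reactant end of the path; unless something else is named they are given in electronic energy, in the gas phase, at B3LYP-D3(BJ)/def2-SVP. The saddle point and the minima on both sides of it were optimised at that level; each other level is a single point on those geometries.

How high is the climb at the geometry's own level? The calculation gives a barrier of 59.6 kcal/mol in electronic energy above the minimum at the reactant end of the path at B3LYP-D3(BJ)/def2-SVP in the gas phase. Where does the ring product lie against the open chain? The calculation gives a reaction energy of 32.1 kcal/mol in electronic energy between the minima at the two ends of the path at B3LYP-D3(BJ)/def2-SVP in the gas phase.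

What does the same functional give once its dispersion term is left out? For the saddle point the calculation gives a barrier of 59.7 kcal/mol in electronic energy above the minimum at the reactant end of the path at B3LYP/def2-SVP//B3LYP-D3(BJ)/def2-SVP in the gas phase. For the change of level, going from B3LYP-D3(BJ)/def2-SVP to B3LYP/def2-SVP//B3LYP-D3(BJ)/def2-SVP, in electronic energy in the gas phase, moves the barrier, counted from the minimum at the reactant end of the path, by 0.0 kcal/mol, which counts as about the same. For the product side the calculation gives a reaction energy of 31.7 kcal/mol in electronic energy between the minima at the two ends of the path at B3LYP/def2-SVP//B3LYP-D3(BJ)/def2-SVP in the gas phase.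

What does the other functional, with its other basis set, give? For the product side the calculation gives a reaction energy of 25.8 kcal/mol in electronic energy between the minima at the two ends of the path at ωB97M-V/def2-TZVP//B3LYP-D3(BJ)/def2-SVP in the gas phase. For the saddle point it gives a barrier of 57.0 kcal/mol in electronic energy above the minimum at the reactant end of the path at ωB97M-V/def2-TZVP//B3LYP-D3(BJ)/def2-SVP in the gas phase. As the calculation has it, going from B3LYP-D3(BJ)/def2-SVP to ωB97M-V/def2-TZVP//B3LYP-D3(BJ)/def2-SVP, in electronic energy in the gas phase, lowers the barrier, counted from the minimum at the reactant end of the path, by 2.6 kcal/mol.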